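In `C[Si](C)(C)C[C:4]#[CH:1]`, the alkyne carbon C1 carries one hydrogen and the alkyne carbon C4 carries a methylene group, whose other substituent is the trimethylsilyl group, which places silicon two bonds from C4. In `[N-:2]=[N+:5]=[O:3]`, three atoms form an unbranched chain with N5 in the middle, N2 at one end with a negative formal charge, O3 at the other end uncharged, and N5 with a positive formal charge. The step as drawn is `[N-:2]=[N+:5]=[O:3].C[Si](C)(C)C[C:4]#[CH:1]>>C[Si](C)(C)C[c:4]1[o:3][n:5][n:2][cH:1]1`. As drawn, from left to right, this step is a 1,3-dipolar cycloaddition of nitrous oxide to an alkyne. Two bonds form: O3-C4 joins the oxygen end of the chain to the substituted alkyne carbon, and N2-C1 joins the nitrogen end to the carbon bearing hydrogen. The drawing shows one orientation of the partners; the pairing of O3 with C1 and N2 with C4 is absent from it. The product, `C[Si](C)(C)C[c:4]1[o:3][n:5][n:2][cH:1]1`, is a five-membered ring of O3, N5, N2, C1 and C4, and it carries no formal charges. The triple bond C4-C1 of the alkyne is now a ring bond, and O3-N5 and N5-N2 are ring bonds too. The barriers told here are electronic energies, all at B3LYP-D3(BJ)/def2-SVP; every barrier is taken from the separated molecules; nothing was optimised in a solvent model: the gas-phase geometries are kept, and the energy in such a model is computed on them as they are. This step has a barrier of 23.6 kcal/mol in a conductor-like polarizable continuum model of acetonitrile and one of 22.4 kcal/mol in the SMD (solvation model based on density) continuum model of acetonitrile: the change of model shifts the barrier by -1.2 kcal/mol. Taking the 119 counted steps of the class together, this change of model moves the barrier by -1.1 kcal/mol in the median; -1.3 kcal/mol to -0.7 kcal/mol covers eight of ten steps; this step belongs to those counted and lies within that span. If a further step of this class is in question, the barrier in the SMD model of acetonitrile is estimated as the one in the conductor-like model of acetonitrile less 1.1 kcal/mol, the margin being 0.4 kcal/mol, the farthest that the span runs from its median; that margin is on the change of model alone. Carried out on this step, the rule gives 23.6 kcal/mol less 1.1 kcal/mol, that is 22.5 kcal/mol, beside 22.4 kcal/mol computed in the SMD model of acetonitrile; the gap, 0.1 kcal/mol, lies inside the margin; had nothing been taken off, 1.2 kcal/mol would lie between the two.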